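`C[C:2](C)=[S+:3][O-:5].CC/[CH:9]=[CH:6]/C=O>>CC[C@H:9]1[C:2](C)(C)[S:3][O:5][C@@H:6]1C=O`

`C[C:2](C)=[S+:3][O-:5].O=C/[CH:6]=[CH:9]/c1ccco1>>C[C:2]1(C)[S:3][O:5][C@H:6](C=O)[C@H:9]1c1ccco1`

One class holds both reactions shown: taken from left to right as drawn, either one is a 1,3-dipolar cycloaddition of a sulfine (a thiocarbonyl oxide) to an alkene.

Same in both: the left-hand side carries the sulfine `C[C:2](C)=[S+:3][O-:5]`, with two methyl groups on C2, a double bond from C2 to S3, and O5 on S3. S3 bears a formal positive charge and O5 a formal negative one. Its partner is an alkene with a double bond between C9 and C6 and a formyl group on C6: `CC/[CH:9]=[CH:6]/C=O` in the ethyl member, `O=C/[CH:6]=[CH:9]/c1ccco1` in the 2-furyl member. The right-hand side is one molecule, `CC[C@H:9]1[C:2](C)(C)[S:3][O:5][C@@H:6]1C=O` in the ethyl member and `C[C:2]1(C)[S:3][O:5][C@H:6](C=O)[C@H:9]1c1ccco1` in the 2-furyl member: a five-membered ring of C2, S3, O5, C6 and C9, with no formal charges. Two bonds form, C2-C9 and O5-C6, the same pair in both members. C2-S3 drops to a single bond, and C9-C6 drops to a single bond. No link between two atoms is gone. The one group that is changed sits on C9: an ethyl group in the ethyl member, a 2-furyl group in the 2-furyl member. C9 is an atom whose bonds change, and the group stands directly on it on each side. On the left-hand side C9 is an alkene carbon; on the right-hand side it is the ring carbon joined to C2 and C6.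

The four reaction energies are electronic energies, computed for the gas phase; the structures of reactants and products were optimised once, at B3LYP-D3(BJ)/def2-SVP, and both levels use them; reaction energies are ranked with their signs, the more negative being the lower, and not ranked at 1.0 kcal/mol or less apart; for both members the reaction energy is taken between the separate, relaxed molecules of the two sides, right-hand side less left-hand side. The reaction energies at B3LYP-D3(BJ)/def2-SVP are -32.5 kcal/mol (the ethyl member) and -27.1 kcal/mol (the 2-furyl member): the ethyl member is lower in reaction energy by 5.4 kcal/mol. For the reaction energy at B3LYP-D3(BJ)/def2-TZVP the calculation returns -14.6 kcal/mol for the ethyl member and -9.5 kcal/mol for the 2-furyl member; the ethyl member's reaction energy is the lower of the two, by 5.1 kcal/mol. The difference, the 2-furyl member's reaction energy less the ethyl member's, is what a formal exchange would cost or give: the 2-furyl member's reaction forwards together with the ethyl member's backwards. The shifts from B3LYP-D3(BJ)/def2-SVP to B3LYP-D3(BJ)/def2-TZVP are +17.9 kcal/mol (the ethyl member) and +17.6 kcal/mol (the 2-furyl member); the difference was +5.4 kcal/mol and becomes +5.1 kcal/mol: a change of 0.3 kcal/mol. From 376 reactions of this class 480 pairs were formed and counted: one reaction energy shifts by 18.3 kcal/mol and a pair's difference by 0.6 kcal/mol (median sizes); in eight pairs out of ten the difference changes by 1.5 kcal/mol at most; a lower member can be named at B3LYP-D3(BJ)/def2-SVP in 374 pairs: at B3LYP-D3(BJ)/def2-TZVP the same member is lower in 329, the other in 2, and the call is too close in 43; this pair is part of that count. For a pair of the class that was not counted, estimate the difference at B3LYP-D3(BJ)/def2-TZVP by the one at B3LYP-D3(BJ)/def2-SVP; eight times out of ten the two lie within 1.5 kcal/mol; in 329 of the 374 ranked pairs the lower member stays the same; one reaction energy alone shifts by 18.3 kcal/mol in the median, at least double the 0.6 kcal/mol of a difference; the accuracy of either level is not what these counts test. This pair's own difference changes by 0.3 kcal/mol between the two settings, within the rule's 1.5 kcal/mol; and the ethyl member keeps the lower reaction energy from B3LYP-D3(BJ)/def2-SVP to B3LYP-D3(BJ)/def2-TZVP.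

How often such an estimate holds was counted on some computed cases of the class; for further cases it may hold less often.

B3LYP-D3(BJ)/def2-TZVP puts the reaction energies too high: on the same geometries ωB97M-V/def2-TZVP gives -26.4 kcal/mol for the ethyl member and -23.7 kcal/mol for the 2-furyl member.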